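`O=[C:5]=[CH2:7].[H]/N=[C:6](/N(C)O)[OH:3]`

Read off the drawing: one molecule is ketene, whose central carbon C5 bears a doubly bonded oxygen and a double bond to C7, a methylene end with two hydrogens. C5 has only those two neighbours. In the partner, C6 carries three groups: the hydroxyl oxygen O3 on a single bond, an imine nitrogen with its hydrogen on a double bond, and a nitrogen that bears a methyl group and a hydroxyl group. The step as drawn: `O=[C:5]=[CH2:7].[H]/N=[C:6](/N(C)O)[OH:3]>>[H]/N=[C:6](/N(C)O)[CH2:7][C:5](=O)[OH:3]`. This step is classed by the bonds that change in it: a carbon-carbon bond forms, a carbon-oxygen bond forms, a carbon-oxygen bond breaks and a carbon-carbon double bond becomes a single bond; the other members are steps that start from two molecules, taken from a public data set and computed anew, that share this pattern. The class takes in which changing bonds share an atom and leaves out all else in a structure; in size the members go up to 10 non-hydrogen atoms. Now the changes, label by label. C7-C6 forms, joining the methylene end of ketene to the carbon that holds the hydroxyl oxygen. O3 is the atom shared between the two carbons: C6-O3 breaks and C5-O3 forms in the same step. C7-C5 drops to a single bond. At the saddle point the reacting atoms C5, C7, C6 and O3 form a ring of four atoms. In the product `[H]/N=[C:6](\[CH2:7][C:5](=O)[OH:3])N(C)O`, C6 bears the methylene carbon C7 in place of O3, and C5, bonded to C7, is now the carbon of a carboxylic acid group, with O3 as its hydroxyl oxygen. Geometries from B3LYP-D3(BJ)/def2-SVP; on them electronic energies in the gas phase, barriers from the separated molecules. Between B3LYP/def2-SVP and B3LYP-D3(BJ)/def2-SVP this step's barrier moves by -5.6 kcal/mol: from 55.9 kcal/mol to 50.3 kcal/mol. Over 179 steps of the class, computed alike, that change has a median of -6.4 kcal/mol; its middle eight tenths run from -8.1 kcal/mol to -5.2 kcal/mol: this step lies inside that span. What carries over to a next step computed alike is the barrier at B3LYP/def2-SVP plus the class's median, with an allowance of 1.7 kcal/mol, as an estimate of the barrier at B3LYP-D3(BJ)/def2-SVP: of the steps counted, eight of ten or more bear that out. Left as it stands, this step's 55.9 kcal/mol at B3LYP/def2-SVP lies 5.6 kcal/mol from its barrier at B3LYP-D3(BJ)/def2-SVP; adding the median gives 49.5 kcal/mol and leaves 0.8 kcal/mol: within the allowance. This step is itself among the 179 steps counted.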